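On seeing `O=C[C:6]1([CH:4]=[O:3])CC1>>[O+:3]#[C-:4].O=C[CH:6]1CC1`, the forecaster thought of an aldehyde giving up carbon monoxide. In the drawing, a three-membered carbon ring carries two formyl groups on one ring carbon. That carbon is C6, and it holds four carbon neighbours: two in the ring and two in the formyl groups. The formyl group that reacts is the one built from C4, O3 and H4. As drawn, the C6-H4 bond forms, while C4-H4 and C6-C4 break. C4 and O3 leave as `[C-]#[O+]`. The other formyl group stays on the ring in `O=CC1CC1`.

The forecaster pictured H4 migrating from C4 onto C6 while the C6-C4 bond would rupture. It reasoned that a strong carbon-hydrogen bond and a carbon-carbon bond would both have to be largely broken before the new bond to C6 and the strengthened carbon-oxygen bond could pay back. The forecaster reasoned from the cost of an ordinary aldehyde extrusion, and it then asked what this substrate would change. Two features should ease the step slightly. The forecaster mistakenly held that the ring at the quaternary carbon C6 should weaken the C6-C4 bond somewhat (a cyclopropane ring in fact strengthens its exocyclic bonds), and it expected the hydrogen to land on a comparatively accommodating site there. The remaining formyl group on C6 should delocalize the electron density gathering at C6 as the C6-C4 bond would lengthen. The forecaster concluded that the barrier would lie slightly below that of a simple alkyl aldehyde. For the saddle point the forecaster expected C4-H4 to be stretched well beyond its normal length and yet unbroken, with the forming C6-H4 bond the longer of the two. The forecaster judged the transition state to be central, because it pictured H4 roughly midway and the carbon-carbon bond only partly severed.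

The height of the step was where the forecaster's reasoning was aimed, and the energy therefore comes ahead of the geometry. Energies are given in electronic energy at M06-2X/def2-TZVP//B3LYP-D3(BJ)/def2-SVP in the gas phase, unless something else is named, and a barrier is counted from the minimum at the reactant end of the path. The step from `O=CC1(C=O)CC1` to its saddle point costs a barrier of 87.5 kcal/mol in electronic energy above the minimum at the reactant end of the path at M06-2X/def2-TZVP//B3LYP-D3(BJ)/def2-SVP in the gas phase. The blind forecast of 78.0 kcal/mol for the barrier in electronic energy above the minimum at the reactant end of the path at M06-2X/def2-TZVP//B3LYP-D3(BJ)/def2-SVP in the gas phase was 9.5 kcal/mol too low. The full step, from `O=CC1(C=O)CC1` to `[C-]#[O+]` and `O=CC1CC1`, comes with a 3.4 kcal/mol reaction energy in electronic energy between the minima at the two ends of the path at M06-2X/def2-TZVP//B3LYP-D3(BJ)/def2-SVP in the gas phase.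

With the energy in hand, the geometry of the saddle point comes next, taking the three bonds that form or break one at a time. The structure at the top of the climb has a single imaginary frequency of 1372i cm-1. The bond that ties the ring to the leaving group goes from a C6-C4 distance of 1.50 Å at the reactant end of the path to a C6-C4 distance of 2.20 Å at the transition state. The bond from C4 to the migrating atom goes from a C4-H4 distance of 1.11 Å at the reactant end of the path to a C4-H4 distance of 1.13 Å at the transition state. The forecast of 1.35 Å for C4-H4 was 0.22 Å too long. For the new bond to C6 the saddle point shows a C6-H4 distance of 1.72 Å. The forecast of 1.55 Å for C6-H4 was 0.17 Å too short. The same bond ends at a C6-H4 distance of 1.09 Å at the product end of the path. C6-H4 at the transition state, 1.72 Å, is longer than C4-H4, 1.13 Å.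

The mode that carries the system over the saddle point gives a second view of the same three bonds. Of the stretching of the three forming and breaking bonds in the imaginary mode, C6-H4 makes up 95%. Of the stretching of the three forming and breaking bonds in the imaginary mode, C4-H4 makes up 2%, and of the stretching of the three forming and breaking bonds in the imaginary mode, C6-C4 makes up 3%.

What remains is the bonding at the saddle point, and here definitions matter. By bond order is meant the Wiberg bond order in the IAO basis, by charge the IAO charge, at B3LYP-D3(BJ)/def2-SVP. On that scale the saddle point has a C6-H4 bond order of 0.08 at the transition state, a C4-H4 bond order of 0.76 and a C6-C4 bond order of 0.50. The departing fragment has a C4-O3 bond order of 2.18. The bond order of C4-H4 at the transition state, 0.76, is larger than that of C6-C4, 0.50. At the migrating atom the charge goes from 0.12 e on H4 at the reactant end of the path to 0.28 e on H4 at the transition state. At the carbon it leaves, the comparison is between 0.26 e on C4 at the reactant end of the path and 0.22 e on C4 at the transition state.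

Progress toward the products can now be stated bond by bond. C6-H4 has covered 8% of the way to its product bond order at the transition state, and C4-H4 has covered 15% of the way to its product bond order. C6-C4 has covered 50% of the way to its product bond order. C6-C4 is further along than C6-H4 at the transition state, and at the transition state, C4-H4 is less advanced than C6-C4. The three forming and breaking bonds have made 24% of their change in bond order on average at the transition state. The blind forecast that the transition state would be central does not hold: this is an early transition state.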